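I start with what is drawn. The diene `[CH2:4]=[CH:1][C:6](=[CH2:5])CC` carries an ethyl group on C6, an inner carbon. Its ends are the methylene carbons C4 and C5, and C5 sits next to C6. The partner `[CH2:7]=[CH:3][N+](=O)[O-]` has the nitro group on C3, while C7 is a bare methylene end. Two bonds must form. C4-C7 forms and C5-C3 forms. C1-C6 rises to a double bond. C4-C1, C6-C5 and C7-C3 each become single as drawn. The product `CC[C:6]1=[CH:1][CH2:4][CH2:7][C@H:3]([N+](=O)[O-])[CH2:5]1` is a six-membered ring. I note that the nitro-bearing C3 ends up bonded to C5.

Now the height of the climb. The forecaster reasoned that the nitro group would pull down the empty orbital of the alkene partner. It reasoned that the ethyl group would push the filled orbital of the diene up slightly, so the pair should be reasonably well suited. The forecaster judged this pairing of ends to be the electronically poorer one, which should add something to the barrier. For the reaction energy, the forecaster reasoned that trading two pi bonds for two sigma bonds should release a great deal of energy.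

I fix my convention: unless something else is named, an energy here is an electronic energy at ωB97M-V/def2-TZVP on geometries from B3LYP-D3(BJ)/def2-SVP in the gas phase, and a barrier is counted from the separated molecules. For this endo saddle point, a ring of six reacting atoms, the calculation gives a 14.3 kcal/mol barrier in electronic energy above the separated molecules at ωB97M-V/def2-TZVP//B3LYP-D3(BJ)/def2-SVP in the gas phase. The blind forecast of 18.5 kcal/mol for the barrier in electronic energy above the separated molecules at ωB97M-V/def2-TZVP//B3LYP-D3(BJ)/def2-SVP in the gas phase came out 4.2 kcal/mol too high. On the energy of the whole step, the blind forecast of -39.0 kcal/mol for the reaction energy in electronic energy between the separate, relaxed molecules of the two sides at ωB97M-V/def2-TZVP//B3LYP-D3(BJ)/def2-SVP in the gas phase came out 12.5 kcal/mol too high.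

That was one kind of energy. I go on to the next. Going from electronic energy to electronic energy with zero-point energy at B3LYP-D3(BJ)/def2-SVP in the gas phase raises the barrier, counted from the separated molecules, by 1.7 kcal/mol. With thermal terms, going from electronic energy to enthalpy at B3LYP-D3(BJ)/def2-SVP in the gas phase moves the barrier, counted from the separated molecules, by 0.9 kcal/mol, which counts as about the same. Then the free energy: going from electronic energy to free energy (harmonic, 1 atm) at B3LYP-D3(BJ)/def2-SVP in the gas phase raises the barrier, counted from the separated molecules, by 14.6 kcal/mol. The soft vibrations can be handled after Grimme: each vibration's entropy is placed between that of a harmonic oscillator and that of a free rotor, closer to the rotor the softer the vibration is, while zero-point energy and enthalpy stay harmonic. With that treatment, going from electronic energy to free energy (low modes after Grimme, 1 atm) at B3LYP-D3(BJ)/def2-SVP in the gas phase raises the barrier, counted from the separated molecules, by 15.3 kcal/mol. I change the standard state and find a 27.0 kcal/mol barrier in free energy (harmonic, 1 M) above the separated molecules at ωB97M-V/def2-TZVP//B3LYP-D3(BJ)/def2-SVP in the gas phase.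

Next I keep the geometries and change the level. With the saddle point and the minima on both sides kept as optimised at B3LYP-D3(BJ)/def2-SVP, the barrier in electronic energy above the separated molecules in the gas phase comes to 6.6 kcal/mol at B3LYP-D3(BJ)/def2-SVP, 11.0 kcal/mol at B3LYP-D3(BJ)/def2-TZVP, 5.2 kcal/mol at PBE0-D3(BJ)/def2-SVP, 8.7 kcal/mol at PBE0-D3(BJ)/def2-TZVP and 14.3 kcal/mol at ωB97M-V/def2-TZVP. Against the geometry's own level, going from B3LYP-D3(BJ)/def2-SVP to B3LYP-D3(BJ)/def2-TZVP//B3LYP-D3(BJ)/def2-SVP, in electronic energy in the gas phase, raises the barrier, counted from the separated molecules, by 4.4 kcal/mol. With the other functional, going from B3LYP-D3(BJ)/def2-SVP to PBE0-D3(BJ)/def2-SVP//B3LYP-D3(BJ)/def2-SVP, in electronic energy in the gas phase, lowers the barrier, counted from the separated molecules, by 1.4 kcal/mol.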